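What sits on the reacting atoms of `N#CC[C:4](CC#N)=[C:9]=O.C[C:7]#[CH:5]>>C[C:7]1=[CH:5][C:9](=O)[C:4]1(CC#N)CC#N`? C4 bears two cyanomethyl groups and a double bond to C9, C9 bears the oxygen, C7 bears a methyl group, and C5 bears a hydrogen. Which bonds must change? C4-C7 and C9-C5 form, C4-C9 drops to a single bond, and C5-C7 drops to a double bond. The product `CC1=CC(=O)C1(CC#N)CC#N` holds a four-membered ring.

The step drawn here, read from left to right, is a [2+2] cycloaddition of a ketene with an alkyne to a cyclobutenone.

What can be said of the climb from the structures alone? The forecaster reasoned that the cyano groups would pull density away from the ketene, which should make C9 more electrophilic and ease the climb. It reasoned that the two groups on C4 should also hinder the closure at C7, and that some of that gain would be given back. The forecaster argued that alkynes should be poorer partners for ketenes than alkenes. And the energy of the whole step? The forecaster reasoned that two pi bonds would be traded for two sigma bonds in a conjugated enone, and that the four-membered ring would take a large part of that gain back.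

Before any number can mean anything, its convention has to be known. Unless something else is named, an energy here is an electronic energy at ωB97M-V/def2-TZVP on geometries from B3LYP-D3(BJ)/def2-SVP in the gas phase, and a barrier is counted from the separated molecules.

How high, then, is the bare saddle point? The calculation finds a barrier in electronic energy above the separated molecules at ωB97M-V/def2-TZVP//B3LYP-D3(BJ)/def2-SVP in the gas phase that comes to 23.7 kcal/mol. The blind forecast of 27.0 kcal/mol for the barrier in electronic energy above the separated molecules at ωB97M-V/def2-TZVP//B3LYP-D3(BJ)/def2-SVP in the gas phase came out 3.3 kcal/mol too high.

Does that figure survive a change in the kind of energy? The next kind brings a barrier in electronic energy with zero-point energy above the separated molecules at ωB97M-V/def2-TZVP//B3LYP-D3(BJ)/def2-SVP in the gas phase that comes to 24.1 kcal/mol. Going from electronic energy to enthalpy at B3LYP-D3(BJ)/def2-SVP in the gas phase moves the barrier, counted from the separated molecules, by 0.3 kcal/mol, which counts as about the same.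

And free energy? Going from electronic energy to free energy (harmonic, 1 atm) at B3LYP-D3(BJ)/def2-SVP in the gas phase raises the barrier, counted from the separated molecules, by 11.7 kcal/mol. The saddle point then stands at a barrier in free energy (harmonic, 1 atm) above the separated molecules at ωB97M-V/def2-TZVP//B3LYP-D3(BJ)/def2-SVP in the gas phase that comes to 35.4 kcal/mol.

Can the soft vibrations be trusted as harmonic? The treatment of low modes after Grimme gives each vibration an entropy between that of a harmonic oscillator and that of a free rotor, closer to the rotor the softer the vibration is, while zero-point energy and enthalpy stay harmonic. This treatment brings a barrier in free energy (low modes after Grimme, 1 atm) above the separated molecules at ωB97M-V/def2-TZVP//B3LYP-D3(BJ)/def2-SVP in the gas phase that comes to 35.8 kcal/mol.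

What does the standard state do? The other standard state brings a barrier in free energy (harmonic, 1 M) above the separated molecules at ωB97M-V/def2-TZVP//B3LYP-D3(BJ)/def2-SVP in the gas phase that comes to 33.5 kcal/mol. Its counterpart with Grimme's low modes is a barrier in free energy (low modes after Grimme, 1 M) above the separated molecules at ωB97M-V/def2-TZVP//B3LYP-D3(BJ)/def2-SVP in the gas phase that comes to 33.9 kcal/mol.

Where does the step lead? The path has a reaction energy in electronic energy between the minima at the two ends of the path at ωB97M-V/def2-TZVP//B3LYP-D3(BJ)/def2-SVP in the gas phase that comes to -42.8 kcal/mol. The geometry method has a reaction energy in electronic energy between the minima at the two ends of the path at B3LYP-D3(BJ)/def2-SVP in the gas phase that comes to -43.7 kcal/mol. The separated molecules show a reaction energy in electronic energy between the separate, relaxed molecules of the two sides at ωB97M-V/def2-TZVP//B3LYP-D3(BJ)/def2-SVP in the gas phase that comes to -47.8 kcal/mol. The blind forecast of -41.0 kcal/mol for the reaction energy in electronic energy between the separate, relaxed molecules of the two sides at ωB97M-V/def2-TZVP//B3LYP-D3(BJ)/def2-SVP in the gas phase came out 6.8 kcal/mol too high.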